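Let us start with what is drawn on the board. One partner is `CC(=O)[C:2]#[N+:5][O-:4]`: a linear run of carbon, nitrogen and oxygen, with C2 bonded to N5 and N5 bonded to O4. N5 carries a formal positive charge, O4 a formal negative one, and an acetyl group sits on C2. The other partner is `[CH2:6]=[CH:7]OC`, an alkene in which C7 bears a methoxy group and C6 is an unsubstituted methylene end.

The product is `CO[C@@H:7]1[CH2:6][C:2](C(C)=O)=[N:5][O:4]1`, a five-membered ring. To get there, C2-C6 forms and O4-C7 forms, two new bonds in the same step. In the drawing, C2-N5 drops to a double bond and C6-C7 drops to a single bond. So the oxygen end of the first partner meets the carbon with the methoxy group, and the carbon with the acetyl group meets the methylene end. At the saddle point the reacting atoms form a ring of five atoms.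

Now we ask: how high is the barrier? And from where do we count it, and at which level? Before any number goes on the board we fix our convention: energies are given in electronic energy at ωB97M-V/def2-TZVP//B3LYP-D3(BJ)/def2-SVP in the gas phase, unless something else is named, and a barrier is counted from the separated molecules.

With that settled, the calculation finds an 8.3 kcal/mol barrier in electronic energy above the separated molecules at ωB97M-V/def2-TZVP//B3LYP-D3(BJ)/def2-SVP in the gas phase.

What if the two partners sit in a complex before they react? For the same saddle point we then write a 12.5 kcal/mol barrier in electronic energy above the complex of the two partners at ωB97M-V/def2-TZVP//B3LYP-D3(BJ)/def2-SVP in the gas phase.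

How far apart do the two zeros lie at the level of the geometry itself? There, counted from the complex of the two partners the barrier in electronic energy at B3LYP-D3(BJ)/def2-SVP in the gas phase is 5.7 kcal/mol higher than counted from the separated molecules. One caution: in a basis of this size each partner borrows the other's basis functions once the two are close, which lowers the complex and the transition state by a few kcal/mol against the separated molecules (basis-set superposition).

Next we keep the geometries and change only the level. Side by side, the barrier in electronic energy above the separated molecules in the gas phase, always with the saddle point and the minima on both sides as optimised at B3LYP-D3(BJ)/def2-SVP, comes to 3.5 kcal/mol at B3LYP-D3(BJ)/def2-SVP, 7.2 kcal/mol at B3LYP/6-31G(d), 5.3 kcal/mol at B3LYP-D3(BJ)/def2-TZVP, 4.4 kcal/mol at PBE0-D3(BJ)/def2-SVP and 8.3 kcal/mol at ωB97M-V/def2-TZVP.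

We can also write these as shifts against the geometry's own level. For the basis set, in electronic energy in the gas phase, the change from B3LYP-D3(BJ)/def2-SVP to B3LYP-D3(BJ)/def2-TZVP//B3LYP-D3(BJ)/def2-SVP raises the barrier, counted from the separated molecules, by 1.8 kcal/mol. For the other functional, in electronic energy in the gas phase, the change from B3LYP-D3(BJ)/def2-SVP to PBE0-D3(BJ)/def2-SVP//B3LYP-D3(BJ)/def2-SVP moves the barrier, counted from the separated molecules, by 0.9 kcal/mol, which counts as about the same. And in electronic energy in the gas phase, the change from B3LYP-D3(BJ)/def2-SVP to B3LYP/6-31G(d)//B3LYP-D3(BJ)/def2-SVP raises the barrier, counted from the separated molecules, by 3.7 kcal/mol.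

What does a surrounding medium do to the count? For acetonitrile, going from the gas phase to the SMD (solvation model based on density) continuum model of acetonitrile at B3LYP-D3(BJ)/def2-SVP, in electronic energy, raises the barrier, counted from the separated molecules, by 1.1 kcal/mol. For toluene, going from the gas phase to the SMD (solvation model based on density) continuum model of toluene at B3LYP-D3(BJ)/def2-SVP, in electronic energy, moves the barrier, counted from the separated molecules, by 0.9 kcal/mol, which counts as about the same.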